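`CC(=O)[N-:1]/[N+:3](C)=[N:2]/C.CO/[CH:4]=[CH:9]/C`

Along the chain N1-N3-N2, the terminal N1 carries the acetyl group and a formal negative charge, the central N3 carries a methyl group and a formal positive charge, and the terminal N2 carries a methyl group. On the alkene, C4 bears the methoxy group and C9 bears a methyl group. The reaction as drawn is `CC(=O)[N-:1]/[N+:3](C)=[N:2]/C.CO/[CH:4]=[CH:9]/C>>CO[C@@H:4]1[N:2](C)[N:3](C)[N:1](C(C)=O)[C@H:9]1C`. As drawn, from left to right, this step is a 1,3-dipolar cycloaddition of an azimine to an alkene. Two bonds form, N2-C4 and N1-C9. The product is a five-membered ring of three nitrogens and two carbons.

From the structures, the methoxy group would be expected to raise the energy of the alkene's filled pi orbital and to make C9 the nucleophilic carbon. The forecaster reasoned that the acetyl group on N1 makes the dipole a good acceptor. That pairing should lower the barrier relative to an unsubstituted dipole and alkene. The forecaster thought that the central nitrogen gains little delocalization and that the dipole is therefore intrinsically reactive. The forecaster expected a barrier lower than those of azides with similar alkenes. For the overall energy, the forecaster reasoned that two carbon-nitrogen sigma bonds replace one carbon-carbon pi bond and one weak nitrogen-nitrogen pi bond of a high-energy dipole. The step should therefore release a great deal of energy.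

In the calculation, what follows is electronic energy at ωB97M-V/def2-TZVP on geometries from B3LYP-D3(BJ)/def2-SVP in the gas phase wherever nothing else is named, with each barrier counted from the separated molecules. The saddle point of this step lies at a 13.9 kcal/mol barrier in electronic energy above the separated molecules at ωB97M-V/def2-TZVP//B3LYP-D3(BJ)/def2-SVP in the gas phase. The blind forecast of 14.0 kcal/mol for the barrier in electronic energy above the separated molecules at ωB97M-V/def2-TZVP//B3LYP-D3(BJ)/def2-SVP in the gas phase lies 0.1 kcal/mol over the calculated value and counts as a hit.

With zero-point energy included, the step has a 15.2 kcal/mol barrier in electronic energy with zero-point energy above the separated molecules at ωB97M-V/def2-TZVP//B3LYP-D3(BJ)/def2-SVP in the gas phase. The thermal terms then give a 14.4 kcal/mol barrier in enthalpy above the separated molecules at ωB97M-V/def2-TZVP//B3LYP-D3(BJ)/def2-SVP in the gas phase. The free energy of activation is the difference in Gibbs free energy between the transition state and the starting state, at a chosen temperature and standard state. The harmonic treatment yields a 29.6 kcal/mol barrier in free energy (harmonic, 1 atm) above the separated molecules at ωB97M-V/def2-TZVP//B3LYP-D3(BJ)/def2-SVP in the gas phase. Treating the low modes after Grimme gives a 29.4 kcal/mol barrier in free energy (low modes after Grimme, 1 atm) above the separated molecules at ωB97M-V/def2-TZVP//B3LYP-D3(BJ)/def2-SVP in the gas phase. The change of standard state leads to a 27.7 kcal/mol barrier in free energy (harmonic, 1 M) above the separated molecules at ωB97M-V/def2-TZVP//B3LYP-D3(BJ)/def2-SVP in the gas phase. With both refinements, the step has a 27.5 kcal/mol barrier in free energy (low modes after Grimme, 1 M) above the separated molecules at ωB97M-V/def2-TZVP//B3LYP-D3(BJ)/def2-SVP in the gas phase.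

The count can also start from the complex that the two molecules form. From that zero, the calculation gives a 23.2 kcal/mol barrier in electronic energy above the complex of the two partners at ωB97M-V/def2-TZVP//B3LYP-D3(BJ)/def2-SVP in the gas phase. The same saddle point also shows a 25.4 kcal/mol barrier in free energy (low modes after Grimme, 1 M) above the complex of the two partners at ωB97M-V/def2-TZVP//B3LYP-D3(BJ)/def2-SVP in the gas phase. How far apart do the two zeros lie? Counted from the complex of the two partners the barrier in electronic energy at B3LYP-D3(BJ)/def2-SVP in the gas phase is 13.0 kcal/mol higher than counted from the separated molecules. One caution: in a basis of this size each partner borrows the other's basis functions once the two are close, which lowers the complex and the transition state by a few kcal/mol against the separated molecules (basis-set superposition).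

What remains is where the step leads. The path shows a -25.1 kcal/mol reaction energy in electronic energy between the minima at the two ends of the path at B3LYP-D3(BJ)/def2-SVP in the gas phase. The step has a -31.2 kcal/mol reaction energy in electronic energy between the minima at the two ends of the path at ωB97M-V/def2-TZVP//B3LYP-D3(BJ)/def2-SVP in the gas phase. The two sides show a -47.1 kcal/mol reaction energy in electronic energy between the separate, relaxed molecules of the two sides at ωB97M-V/def2-TZVP//B3LYP-D3(BJ)/def2-SVP in the gas phase. The blind forecast of -38.0 kcal/mol for the reaction energy in electronic energy between the separate, relaxed molecules of the two sides at ωB97M-V/def2-TZVP//B3LYP-D3(BJ)/def2-SVP in the gas phase lies 9.1 kcal/mol over the calculated value.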